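`[H]/[N:4]=[NH+:5]\[CH-:2]C.C[CH2:1]O`

C1-C2 and N4-H1 have to be made and C1-H1 has to be broken in `[H]/[N:4]=[NH+:5]\[CH-:2]C.C[CH2:1]O>>C[CH:2]([NH:5][NH2:4])[CH:1](C)O`. The class of this step gathers steps that start from two molecules, drawn from a public data set and recomputed at one level, in each of which, as here, a carbon-carbon bond forms, a hydrogen-nitrogen bond forms, a carbon-hydrogen bond breaks and a nitrogen-nitrogen double bond becomes a single bond. The sorting looks at the changing bonds and at which of them share an atom, at nothing beyond in the molecules; the members hold up to 9 non-hydrogen atoms. One partner is an open chain of four non-hydrogen atoms: a methyl group on C2, C2 bonded to N5, and N5 joined by a double bond to the terminal nitrogen N4. As drawn, this chain carries two formal charges, a negative one on C2 and a positive one on N5, and each of C2, N5 and N4 bears one hydrogen. The other partner is neutral ethanol, whose reacting atom C1 bears the hydroxyl group, the methyl group and two hydrogens, one of them H1. C1-C2 forms between the hydroxyl-bearing carbon of ethanol and the negatively charged carbon of the chain. C1-H1 breaks at that same hydroxyl-bearing carbon, and N4-H1 forms at the terminal nitrogen, with H1 the atom shared by these two bonds. The product is one neutral molecule: C1 bears one hydrogen beside its hydroxyl and methyl groups and is bonded to C2, N4 bears two hydrogens, and a single bond joins the two nitrogens. In this class two molecules meet at the saddle point; level, geometries and harmonic frequencies: B3LYP-D3(BJ)/def2-SVP, gas phase; both barriers count from the separated molecules. Vibrations keep half a quantum each even at absolute zero: the zero-point energy; its change on the way to the saddle point goes into the barrier. This step's barrier goes from 34.0 kcal/mol in electronic energy to 32.5 kcal/mol with zero-point energy: by -1.5 kcal/mol. Four in five of 36 counted steps of the class show a correction from -2.0 kcal/mol to -0.4 kcal/mol, median -1.1 kcal/mol; this step's correction lies inside that range. With only the electronic barrier of a further step in hand: take off 1.1 kcal/mol, keep 0.9 kcal/mol as margin; at least four of five counted steps lay inside. Checked on this step itself: 32.9 kcal/mol from the rule, 32.5 kcal/mol from the calculation, a distance of 0.4 kcal/mol, inside the margin.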